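At the reactant end of the path, before any bond has started to change, the molecule is still closed into a ring, and the whole step is drawn as `C[Si](C)(C)C[C@:1]1(C)[CH:3]=[CH:5][O:2]1>>C[Si](C)(C)C/[C:1](C)=[CH:3]/[CH:5]=[O:2]`. As drawn, from left to right, this step is a four-electron ring opening of a 2H-oxete. The reactant alone is `C[C@@:1]1(C[Si](C)(C)C)[CH:3]=[CH:5][O:2]1`, and its ring has four atoms: C1, C3, C5 and O2, taken in that sequence round the ring. C1 is the saturated ring carbon. Inside the ring it is joined to O2 and to C3, and outside the ring it bears a methyl group and a trimethylsilylmethyl group. These four neighbours are all different, and C1 is drawn as a stereocentre. The silicon stands one methylene group away from C1 and carries three methyl groups of its own. C3 and C5 are the two carbons of the ring's double bond, and each bears one hydrogen and nothing else outside the ring. C5 is also bonded to O2, which carries no group of its own and is joined only to C5 and C1.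

The other end of the path is `C/[C:1](=[CH:3]\[CH:5]=[O:2])C[Si](C)(C)C`, an open chain with an aldehyde at one end. Four bonds between the ring atoms change on the way there. O2-C1 breaks, and this is the one bond that is lost outright. O2-C5 rises to a double bond, which makes C5 the aldehyde carbon, still with its one hydrogen. C3-C1 rises to a double bond. C5-C3 drops to a single bond, and it now links the two double bonds of the product. No bond forms between atoms that were apart in the reactant. The methyl group and the trimethylsilylmethyl group stay on C1 as drawn, and C1 now has three neighbours, so its stereocentre is gone. The new double bond C1-C3 is drawn with the trimethylsilylmethyl group and C5 on opposite sides, and with the methyl group on the same side as C5. The four former ring atoms keep their sequence, O2, C5, C3, C1, now as a chain with O2 and C1 at its two ends.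

Energies are electronic, at B3LYP-D3(BJ)/def2-SVP in the gas phase, counted from the minimum at the reactant end of the path; how far a bond has come means the share made of its change in Wiberg bond order between the path's two ends. The step has a barrier of 14.8 kcal/mol and a reaction energy of -29.7 kcal/mol. The saddle point in numbers: O2-C1 2.06 Å (bond order 0.41). There the breaking bond has come 57% of its way; in its class, 209 steps computed alike, the median is 48% and eight of ten lie between 45% and 57%: this step lies at the upper edge of that span, within a point of its end. Of these steps the half with a reaction energy of -27.6 kcal/mol or under has its saddle points at a median of 48%, the other half at 50%: 2 points apart, the more downhill half the less far along, but step by step the tie is weak (a correlation of +0.23 between reaction energy and progress; under +0.50): in this class the two halves do not part clearly; this step is of the more downhill half. Beside two other classes computed alike, from the most downhill on, each with its median reaction energy and the median of how far the bonds have come at its saddle points: 233 steps of the kind a 1,3-dipolar cycloaddition of a diazo compound to an alkyne: -44.0 kcal/mol, 27%; this step's own class, 209 steps: -27.6 kcal/mol, 48%; 408 steps of the kind a cheletropic loss of sulfur dioxide from a 3-sulfolene to a diene: +1.1 kcal/mol, 54%. Eight of ten or more of the steps of this step's class keep within 9 points of its median; allow for as much on a next step of the class. At the more reliable ωB97M-V/def2-TZVP the median reaction energy for the cheletropic loss of sulfur dioxide from a 3-sulfolene to a diene would be about +14 kcal/mol in place of +1.1 kcal/mol.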